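A methoxy group on a furan ring carbon and a methyl group on a nitroso nitrogen are the groups to note in `CO[c:9]1o[cH:5][cH:8][cH:7]1.C[N:6]=[O:1]>>CO[C@@:9]12O[C@@H:5]([CH:8]=[CH:7]1)[O:1][N:6]2C`. As drawn, from left to right, this step is a hetero-Diels-Alder reaction of a diene with a heterodienophile.

The diene is the furan `CO[c:9]1[cH:7][cH:8][cH:5]o1`, a five-membered ring with one oxygen in it. C9 is the ring carbon that carries the methoxy group; it has no hydrogen and is bonded to the ring oxygen and to C7. C5 is the other carbon next to the ring oxygen, and it carries a hydrogen. C7 and C8 lie between them, each with one hydrogen. The two ends of the diene therefore differ as drawn: C9 holds two oxygens, while C5 holds one oxygen and one hydrogen.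

The heterodienophile is nitrosomethane, `C[N:6]=[O:1]`. Its N6 carries the methyl group and is doubly bonded to O1, which bears nothing else.

Two bonds form: C9-N6 joins the methoxy-bearing carbon to the nitrogen, and C5-O1 joins the hydrogen-bearing carbon to the oxygen of the nitroso group. In the same step, C9-C7 drops to a single bond, C8-C5 drops to a single bond, C7-C8 rises to a double bond, and N6-O1 drops to a single bond. No bond breaks as drawn.

In the product `CO[C@@:9]12[CH:7]=[CH:8][C@@H:5]([O:1][N:6]1C)O2`, the ring oxygen bridges C9 and C5, and a new ring carries N6 and O1 between those two carbons. C9 now has four single bonds, to the methoxy oxygen, the ring oxygen, N6 and C7. N6 has three single bonds, to its methyl group, C9 and O1. At the saddle point the reacting atoms form a ring of six atoms, endo.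

Counted from the separated molecules: electronic energies, gas phase, geometries from B3LYP-D3(BJ)/def2-SVP throughout. This step's barrier is 7.1 kcal/mol at B3LYP-D3(BJ)/def2-SVP and 11.6 kcal/mol at B3LYP-D3(BJ)/def2-TZVP: it moves by +4.5 kcal/mol. Eight of ten of the 638 steps of its class computed alike show a move between +3.0 kcal/mol and +4.9 kcal/mol, with a median of +3.9 kcal/mol: this step lies inside that span. A next step of this class computed alike: its barrier at B3LYP-D3(BJ)/def2-SVP plus the class's median, give or take 1.0 kcal/mol, is what to expect at B3LYP-D3(BJ)/def2-TZVP: it held in eight of ten or more of these steps. On this step itself 7.1 kcal/mol with the median added gives 11.0 kcal/mol, 0.6 kcal/mol from the 11.6 kcal/mol at B3LYP-D3(BJ)/def2-TZVP: within that allowance.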